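Which bonds change in the step `C[C:1](=O)[N:8](C)/[CH:7]=[N:2]/C(F)(F)F>>C[C:1](=O)[N:2](C(F)(F)F)/[CH:7]=[N:8]/C`, and what barrier does the step carry? N8 carries three groups and no hydrogen: the acetyl group through its carbonyl carbon C1, a methyl group, and C7. C7 bears one hydrogen and stands between the two nitrogens, joined to N8 by a single bond and to N2 by a double bond. N2 carries a trifluoromethyl group as its one further substituent. C1 bears a methyl group and a doubly bonded oxygen, and the molecule is neutral and open-chain. As drawn, from left to right, this step is a 1,3-shift of an acyl group between the two nitrogens of an amidine. C1-N8 breaks and C1-N2 forms. N8-C7 rises to a double bond, and C7-N2 drops to a single bond. In the product, N2 bears the acetyl group, the trifluoromethyl group and C7, while N8 bears the methyl group and is double-bonded to C7. Electronic energies in the gas phase, barriers from the reactant at its lowest located minimum; both levels on geometries from B3LYP-D3(BJ)/def2-SVP. -0.1 kcal/mol: by so much this step's barrier moves from B3LYP-D3(BJ)/def2-SVP, 41.7 kcal/mol, to B3LYP-D3(BJ)/def2-TZVP, 41.6 kcal/mol. In its class 86 steps are computed alike, median move +0.1 kcal/mol; the middle eight tenths reach from -0.5 kcal/mol to +1.0 kcal/mol: this step lies inside that span. At +0.1 kcal/mol the class's median move adds little, so the allowance matters most; for a next step of this class computed alike, add the class's median to its barrier at B3LYP-D3(BJ)/def2-SVP and allow 0.9 kcal/mol either way for the barrier at B3LYP-D3(BJ)/def2-TZVP: eight of ten or more of the steps counted came within the allowance. On this step itself the barrier at B3LYP-D3(BJ)/def2-SVP lies 0.1 kcal/mol from the one at B3LYP-D3(BJ)/def2-TZVP; the median added brings it to 41.8 kcal/mol, 0.2 kcal/mol away: within the allowance; here the barrier at B3LYP-D3(BJ)/def2-SVP taken as it is lies nearer than the sum. This step is one of the 86 steps counted.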